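Start with what the forecaster could see, and what it could not. It had the two structures, the bonds that change, the level and the medium. It had none of the numbers of the calculation. You begin from the same place, with the step as drawn: `O=c1o[cH:1][cH:3][cH:7][cH:6]1.O=C(C(F)(F)F)[CH:2]=[CH2:4]>>O=C1O[C@@H:1]2[CH:3]=[CH:7][C@H:6]1[CH2:4][C@@H:2]2C(=O)C(F)(F)F`.

The step drawn here, read from left to right, is a Diels-Alder reaction of a 2-pyrone with an alkene.

Partner A is `O=c1[cH:6][cH:7][cH:3][cH:1]o1`, which bears C1, C3, C6 and C7, and partner B is `[CH2:4]=[CH:2]C(=O)C(F)(F)F`, which bears C2 and C4.

Now read the drawing with me. What sits where in partner A? Its ring holds five carbons and one oxygen, and one of those carbons carries the carbonyl oxygen. C1 stands next to the ring oxygen, and C6 stands next to the carbonyl carbon of the ring. In partner B, C4 is a methylene end, and C2 carries a carbonyl group that bears the trifluoromethyl group. Which bonds must change? Two bonds form: C6-C4 and C1-C2. C7-C3 rises to a double bond, and C6-C7, C3-C1 and C4-C2 each drop to a single bond. The ring oxygen and its carbonyl carbon remain as a bridge between C1 and C6 in the product.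

What would somebody make of this from the structures alone? The forecaster reasoned that the trifluoroacetyl group would make partner B strongly electron-poor and would lower the barrier. It expected the need to disrupt the delocalised ring of partner A to push the barrier back up, and it thought a slightly mismatched polarity in this pairing would do the same. The forecaster judged these pulls against each other to arrive at one figure for the barrier.

And the two forming bonds? The forecaster expected C6-C4 to be the shorter one and C1-C2 the longer one. It reasoned that C4 would carry the largest acceptor coefficient of partner B and would be free to approach. It thought the trifluoroacetyl group on C2 would hamper the approach to C1 past the ring oxygen. The forecaster inferred a length for each bond on those grounds. The forecaster pictured both forming bonds as still long. It concluded that the transition state would be central.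

Now open the calculation, and take the geometry first. Your scale comes from the product end of the path, with a C6-C4 distance of 1.56 Å at the product end of the path and a C1-C2 distance of 1.57 Å. Turn to the saddle point, where the optimised structure has a C6-C4 distance of 2.05 Å at the transition state. The forecast of 2.15 Å for C6-C4 turned out 0.10 Å too long, which counts as a hit. And the other forming bond? There you read a C1-C2 distance of 2.39 Å. The forecast of 2.40 Å for C1-C2 turned out 0.01 Å too long, which counts as a hit.

How far has each bond come? Fix the terms before you answer: bond orders are Wiberg bond orders in the IAO basis and charges are IAO charges, at B3LYP-D3(BJ)/def2-SVP. The two forming bonds carry a C6-C4 bond order of 0.48 at the transition state and a C1-C2 bond order of 0.28. Inside partner A, the saddle point has a C7-C3 bond order of 1.50, a C6-C7 bond order of 1.30 and a C3-C1 bond order of 1.36. In partner B the figure is a C4-C2 bond order of 1.38. Measured against the whole change, C6-C4 stands at 50% of its change in bond order, and C1-C2 stands at 30% of its change in bond order. On average the two forming bonds stand at 40% of their change in bond order. The blind forecast that the transition state would be central does not hold: the transition state is early.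

Which pair of frontier orbitals lies closer in energy? The gap from the HOMO of partner A to the LUMO of partner B at B3LYP-D3(BJ)/def2-SVP, 4.1 eV, is smaller than the gap from the HOMO of partner B to the LUMO of partner A at B3LYP-D3(BJ)/def2-SVP, 6.0 eV. And how much charge has moved between the partners? Partner A has given up 0.12 e of charge at the transition state, and partner B has taken up 0.12 e of charge at the transition state.

Now for the climb. Here the level is ωB97M-V/def2-TZVP//B3LYP-D3(BJ)/def2-SVP in the gas phase, energies are told in electronic energy and a barrier is measured from the separated molecules, save where something else is named. What does bending each partner cost, and what does their contact return? The 19.9 kcal/mol of electronic energy to distort partner A, the 11.7 kcal/mol of electronic energy to distort partner B and the electronic interaction energy of -20.2 kcal/mol between them add up to the barrier of 11.4 kcal/mol in electronic energy above the separated molecules at B3LYP-D3(BJ)/def2-SVP in the gas phase. Compare the two partners: the electronic distortion energy of partner B at B3LYP-D3(BJ)/def2-SVP in the gas phase, 11.7 kcal/mol, is smaller than that of partner A, 19.9 kcal/mol.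

How does a continuum around the molecules act on that barrier? The barrier, counted from the separated molecules, moves by 0.1 kcal/mol on the way from the gas phase into the SMD (solvation model based on density) continuum model of toluene, at B3LYP-D3(BJ)/def2-SVP, in electronic energy: the two values count as about the same. For the second medium, the barrier, counted from the separated molecules, falls by 1.5 kcal/mol on the way from the gas phase into the SMD (solvation model based on density) continuum model of acetonitrile, at B3LYP-D3(BJ)/def2-SVP, in electronic energy. The reaction as a whole comes with a reaction energy of -28.5 kcal/mol at ωB97M-V/def2-TZVP//B3LYP-D3(BJ)/def2-SVP in the gas phase, in electronic energy, between the separate, relaxed molecules of the two sides.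

How high is the barrier across the methods? The barrier in electronic energy above the separated molecules in the gas phase, always with the saddle point and the minima on both sides as optimised at B3LYP-D3(BJ)/def2-SVP, comes to 11.4 kcal/mol at B3LYP-D3(BJ)/def2-SVP, 16.2 kcal/mol at B3LYP-D3(BJ)/def2-TZVP, 16.6 kcal/mol at M06-2X/def2-TZVP, 8.5 kcal/mol at PBE0-D3(BJ)/def2-SVP and 17.2 kcal/mol at ωB97M-V/def2-TZVP. The blind forecast of 19.0 kcal/mol for the barrier in electronic energy above the separated molecules at ωB97M-V/def2-TZVP//B3LYP-D3(BJ)/def2-SVP in the gas phase turned out 1.8 kcal/mol too high, which counts as a hit.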